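`O[C:7]1=[CH:4]C[C:9](O)=[CH:1]O1`

A ring of four reacting atoms at the saddle point, C7, C4, C9 and C1, carries the bond changes of this step: `O[C:7]1=[CH:4]C[C:9](O)=[CH:1]O1>>O[C@@:7]12O[C@@H:1]1[C@:9]1(O)C[C@H:4]21`. What changes in this step is this: two carbon-carbon bonds form and two carbon-carbon double bonds become single bonds; the class of this step holds steps that start from one molecule, taken from a public data set and computed anew, that share one pattern of such changes with it. Membership goes by the changing bonds and by which of them share an atom, not by what else the molecule bears; the largest member has 9 non-hydrogen atoms. The reactant `O[C:7]1=[CH:4]C[C:9](O)=[CH:1]O1` is one six-membered ring of five carbons and one oxygen. Its double bonds are C7-C4 and C9-C1; a methylene group links C4 to C9, and the ring oxygen links C7 to C1. C7 bears a hydroxy group and the ring oxygen, and C9 bears the second hydroxy group and the methylene carbon. C4 bears one hydrogen and the methylene carbon, and C1 bears one hydrogen and the ring oxygen. C7-C1 forms across the ring oxygen, and C9-C4 forms across the methylene group. C7-C4 drops to a single bond, and C9-C1 drops to a single bond. The product `O[C@@:7]12O[C@@H:1]1[C@:9]1(O)C[C@H:4]21` holds three new rings: a four-membered carbon ring, a three-membered ring of C7, C1 and the oxygen, and a three-membered ring of C9, C4 and the methylene carbon. C7 now bears the hydroxy group, the oxygen and two carbons; C9 the hydroxy group and three carbons; C1 a hydrogen, the oxygen and two carbons; C4 a hydrogen and three carbons. The two barriers are taken from the minimum at the reactant end of the path; one level serves throughout, B3LYP-D3(BJ)/def2-SVP in the gas phase, for geometries and harmonic frequencies too; in this class one molecule passes through the saddle point. Zero-point energy is what a molecule's vibrations keep at absolute zero; a barrier takes in its change from starting point to saddle point. This step has an electronic barrier of 91.5 kcal/mol; with zero-point energy it stands at 89.0 kcal/mol: a correction of -2.5 kcal/mol. 45 steps counted for the class: a median correction of -1.7 kcal/mol, four in five between -2.5 kcal/mol and -0.2 kcal/mol; this step's correction lies at the lower end of that range. For a further step of the class: its electronic barrier less 1.7 kcal/mol, margin 1.5 kcal/mol: enough in at least four of five counted steps. The rule's answer for this step is 89.8 kcal/mol, the calculated barrier 89.0 kcal/mol; they part by 0.8 kcal/mol: inside the margin.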